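`CC(C)[C:8]1=[CH:4][C@@:9](C)([C:2](C)=O)[CH:1]=[CH:6]1`

We have two bonds to deal with on this board: C2-C1 has to form and C2-C9 has to break, and the whole change is written out as `CC(C)[C:8]1=[CH:4][C@@:9](C)([C:2](C)=O)[CH:1]=[CH:6]1>>CC(C)[C:8]1=[CH:6][C@H:1]([C:2](C)=O)[C:9](C)=[CH:4]1`. The step drawn here, read from left to right, is a [1,5]-sigmatropic shift of an acyl group around a cyclopentadiene ring.

Let us read the drawing slowly. Both sides hold a ring of five carbon atoms. The atom C2 is the carbonyl carbon of the acetyl group. On the left it is attached to C9, the one ring atom that carries no double bond, and C9 also bears a methyl group. Going round the ring from C9 we meet C1, then C6, then C8, which bears the isopropyl group, then C4, and so back to C9. C1 and C9 are neighbours in the ring, so the acetyl group moves to the adjacent atom. C1 keeps its hydrogen, C9 keeps its methyl group, and the isopropyl group stays on C8.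

Now the ring bonds. On the left the double bonds stand at C1-C6 and C8-C4. On the right they stand at C9-C4 and C6-C8. So C1-C6 drops to a single bond and C8-C4 drops to a single bond, while C9-C4 rises to a double bond and C6-C8 rises to a double bond.

We need two conventions for the walk along the path. By bond order is meant the Wiberg bond order in the IAO basis. The level is B3LYP-D3(BJ)/def2-SVP in the gas phase and the energies are given in electronic energy, unless something else is named; a barrier is counted from the minimum at the reactant end of the path.

In the calculation we keep our eyes on C2 and its distances to C1 and C9: at 3% of the stretch of the path in which the bonds change the electronic energy at B3LYP-D3(BJ)/def2-SVP in the gas phase is 5.4 kcal/mol above the minimum at the reactant end of the path, with C2-C1 at 2.29 Å (bond order 0.06), C2-C9 at 1.59 Å (0.86). The path has a single stage.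

Where does the transition state lie on this stretch? The transition state comes at 47% of the stretch of the path in which the bonds change. And how far have C2-C1 and C2-C9 changed at that point, counted as a pair? The two forming and breaking bonds have made 50% of their change in bond order at the transition state, on average: by that measure (under 40% early, over 60% late) it is central; where it lies on the way, in per cent of the stretch, is another measure.

How high does the path stand at that saddle point? The calculation puts the climb at a barrier of 22.6 kcal/mol in electronic energy above the minimum at the reactant end of the path at B3LYP-D3(BJ)/def2-SVP in the gas phase. Beside it stands a barrier of 26.7 kcal/mol in electronic energy above the minimum at the reactant end of the path at ωB97M-V/def2-TZVP//B3LYP-D3(BJ)/def2-SVP in the gas phase.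

On the computed path we look again at C2 with its neighbours C1 and C9: at 98% of the stretch of the path in which the bonds change the electronic energy at B3LYP-D3(BJ)/def2-SVP in the gas phase is 3.7 kcal/mol above the minimum at the reactant end of the path, with C2-C1 at 1.57 Å (bond order 0.88), C2-C9 at 2.35 Å (0.05). At 98% of that stretch the path is not yet at its end: the energy there lies 6.9 kcal/mol above the minimum at the product end of the path. The step has a reaction energy in electronic energy between the minima at the two ends of the path at B3LYP-D3(BJ)/def2-SVP in the gas phase that comes to -3.2 kcal/mol.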